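Let us start with what you can read off the drawing. On one side you have `C=C/[CH:5]=[N+:3](/C)[CH2-:8]`, with a vinyl group on C5, and C5 is double-bonded to N3. N3 carries a methyl group and the formal positive charge, and it is also bonded to C8, a methylene end with the formal negative charge. The other molecule is `CS[C:6]#[C:2]C`, with a methylthio group on C6 and a methyl group on C2, and C6 and C2 are joined by a triple bond. So a vinyl group sits next to one carbon end of the ylide, and sulfur sits directly on one alkyne carbon. Put the two side by side and you get the step: `C=C/[CH:5]=[N+:3](/C)[CH2-:8].CS[C:6]#[C:2]C>>C=C[C@H:5]1[N:3](C)[CH2:8][C:6](SC)=[C:2]1C`.

The step drawn here, read from left to right, is a 1,3-dipolar cycloaddition of an azomethine ylide to an alkyne.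

What must change? Reading from left to right, two bonds form: C5-C2 and C8-C6. C5-N3 drops to a single bond. C2-C6, a triple bond on the left, is a double bond on the right. The product contains a ring of five atoms, and nitrogen is one of them. Read that ring round and you pass N3, C5, C2, C6 and C8. C5 keeps its vinyl group, C2 and N3 keep their methyl groups, and C6 keeps its methylthio group.

Two conventions for what comes next: energies are given in electronic energy at B3LYP-D3(BJ)/def2-SVP in the gas phase, unless something else is named, and a barrier is counted from the complex of the two partners, and bond orders are Wiberg bond orders in the IAO basis.

Now walk along the path with your eye on C5 and C2 on one side, C8 and C6 on the other. How far apart do those pairs stand near the start of the stretch in which they bond? At 3% of the stretch of the path in which the bonds change the electronic energy at B3LYP-D3(BJ)/def2-SVP in the gas phase is 3.2 kcal/mol above the complex of the two partners, with C5-C2 at 2.85 Å (bond order 0.06), C8-C6 at 2.71 Å (0.08).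

Next comes the top of the climb. How high is it? The calculation gives a barrier of 5.3 kcal/mol in electronic energy above the complex of the two partners at B3LYP-D3(BJ)/def2-SVP in the gas phase. Right beside it stands a barrier of 5.9 kcal/mol in electronic energy above the complex of the two partners at ωB97M-V/def2-TZVP//B3LYP-D3(BJ)/def2-SVP in the gas phase. And where along the path does that transition state lie? The transition state comes at 28% of the stretch of the path in which the bonds change. How far have the bond changes come there? Judged by how far the bond changes have come at the transition state, 20% on average (under 40% early, over 60% late), the transition state is early; the per cent of the stretch says where it lies on the way, which is another measure. The path has a single stage.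

Keep watching C5-C2 and C8-C6, the two bonds that close the ring. Where do they stand at a point beyond the transition state? At 77% of the stretch of the path in which the bonds change the electronic energy at B3LYP-D3(BJ)/def2-SVP in the gas phase is 29.0 kcal/mol below the complex of the two partners, with C5-C2 at 1.96 Å (bond order 0.72), C8-C6 at 1.68 Å (0.89). At 77% of that stretch the path is not yet at its end: the energy there lies 39.6 kcal/mol above the minimum at the product end of the path. The calculation finds a -68.6 kcal/mol reaction energy in electronic energy between the minima at the two ends of the path at B3LYP-D3(BJ)/def2-SVP in the gas phase.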